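`C[SiH:9](C)[CH2:1]/[CH:6]=[CH:4]/C(F)(F)F>>C[SiH:9](C)[C@H:4](C(F)(F)F)[CH:6]=[CH2:1]`

`CC(C)C/[CH:4]=[CH:6]/[CH2:1][SiH:9](C)C>>CC(C)C[C@H:4]([CH:6]=[CH2:1])[SiH:9](C)C`

The two reactions drawn here belong to one class: read from left to right, each is a 1,3-silyl shift of an allylsilane.

Same in both: a chain of three carbons, C1, C6 and C4, with the double bond drawn between C6 and C4. C1 is a methylene carbon and carries a dimethylsilyl group, whose silicon is Si9; besides C1, Si9 bears two methyl groups and one hydrogen. C6 and C4 each bear one hydrogen.

The bond changes are also the same for both reactions. Si9-C4 forms. Si9-C1 breaks. C1-C6 rises to a double bond. C6-C4 drops to a single bond. The silyl group thus ends up on the opposite end of the three-carbon chain, with its methyl groups and hydrogen unchanged.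

One group differs, and it sits directly on C4, the atom that gains the new bond to silicon. In the trifluoromethyl member, C4 carries a trifluoromethyl group. In the isobutyl member, C4 carries an isobutyl group, attached through its methylene carbon.

Each product is again an allylsilane, now branched: C4 bears Si9, the varied group, one hydrogen and a vinyl group made of C6 and the terminal methylene C1. C4 is a stereocentre in both products.

At 1.0 kcal/mol or less a gap counts as too close to call; either member's barrier starts from the reactant at its lowest located minimum; all barriers here come from one level, B3LYP-D3(BJ)/def2-SVP, in the gas phase; no structure is optimised anew for the other kind of energy: geometries and harmonic frequencies are those of B3LYP-D3(BJ)/def2-SVP; the zero-point-corrected energy is the electronic energy plus the zero-point energy of the harmonic vibrations.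

In electronic energy one finds a barrier of 49.0 kcal/mol for the trifluoromethyl member and of 51.3 kcal/mol for the isobutyl member, a gap of 2.3 kcal/mol with the trifluoromethyl member as the lower.

In the zero-point-corrected energy the calculation gives 47.9 kcal/mol for the trifluoromethyl member and 50.2 kcal/mol for the isobutyl member: the two lie 2.3 kcal/mol apart, and the trifluoromethyl member has the lower barrier.

From electronic energy to the zero-point-corrected energy the trifluoromethyl member's barrier moves by -1.1 kcal/mol and the isobutyl member's by -1.1 kcal/mol: taken as the isobutyl member's barrier less the trifluoromethyl member's, the gap is +2.3 kcal/mol before the change and after, no move to the tenth.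

For the 245 pairs counted in this class, which 186 reactions make up, a single barrier moves by a median of 1.0 kcal/mol, the gap of a pair by a median of 0.1 kcal/mol, signs left aside; eight of ten gaps keep within 0.2 kcal/mol; counted over the 158 pairs whose gap is called in electronic energy: the same order in the zero-point-corrected energy in 152, the other order in none, too close to call in 6; this pair is one of those counted.

When a further pair of the class is taken up, the estimate of the gap in the zero-point-corrected energy is the gap in electronic energy, to within 0.2 kcal/mol in eight cases of ten; a barrier by itself moves by 1.0 kcal/mol in the median, at least twice as far as a gap (0.1 kcal/mol); the 0.2 kcal/mol comes from the spread of the gaps' moves and holds nothing of the error of the harmonic treatment.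

Here the gap moves by 0.0 kcal/mol and so lies within the 0.2 kcal/mol that eight of ten keep; and the order stands: the lower barrier is the trifluoromethyl member's in electronic energy and in the zero-point-corrected energy.

How often such an estimate holds was counted on some computed cases of the class; for further cases it may hold less often.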